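`C[C:1](C)=[S+:6][O-:3].c1ccc(C[C:9]#[CH:8])nc1`

Five reacting atoms form the ring at the transition state: C1, S6 and O3 from `C[C:1](C)=[S+:6][O-:3]`, and C8 and C9 from the alkyne `c1ccc(C[C:9]#[CH:8])nc1`. On the sulfur partner, C1 carries two methyl groups and is double-bonded to S6, and S6 carries O3, with a formal positive charge on S6 and a formal negative charge on O3. So the two ends of this three-atom unit are C1 and O3. On the alkyne, C8 is the terminal carbon with its hydrogen, and C9 carries the methylene group that leads to the pyridine ring. The pyridine ring is drawn unchanged on both sides of the reaction.

C1 and O3 each need a partner among C8 and C9, and there are two ways to pair them. One is the substituted carbon at carbon path, `C[C:1](C)=[S+:6][O-:3].c1ccc(C[C:9]#[CH:8])nc1>>C[C:1]1(C)[S:6][O:3][CH:8]=[C:9]1Cc1ccccn1`. Here C1-C9 forms and O3-C8 forms. The ring of the product runs C1, S6, O3, C8, C9, and the carbon with the methylene group is bonded straight to C1. The other is the substituted carbon at oxygen path, `C[C:1](C)=[S+:6][O-:3].c1ccc(C[C:9]#[CH:8])nc1>>C[C:1]1(C)[S:6][O:3][C:9](Cc2ccccn2)=[CH:8]1`. Here C1-C8 forms and O3-C9 forms. The ring of that product runs C1, S6, O3, C9, C8, and the carbon with the methylene group is bonded to O3. Two bonds form on each path, each product is a five-membered ring, and C1-S6 drops to a single bond and C8-C9 from a triple to a double bond on both.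

Things to settle: how far has each new bond come at the transition state? How is charge spread over O3, C8 and C9? How high is each barrier?

For everything on bonds and atoms, the charges are IAO charges and the bond orders are of Wiberg's kind, in the IAO basis, at B3LYP-D3(BJ)/def2-SVP. Common ground comes next. The transition state is early in both paths, and the two paths are about the same in the mean share of their change in bond order that the two forming bonds have made and the charge on C1, all at the transition state.

Now the two new bonds within each path. At the transition state of the substituted carbon at carbon path, C1-C9 and O3-C8 are about equally far along. Turning across the fork, at the transition state of the substituted carbon at oxygen path, C1-C8 is further along than O3-C9. One number puts both paths on a single scale: the synchronicity at the transition state of the substituted carbon at carbon path, 0.99, is larger than that at the transition state of the substituted carbon at oxygen path, 0.74.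

Next, the alkyne carbons, which end up on different partners in the two paths. The calculation has C9 with a charge of -0.10 e at the transition state of the substituted carbon at carbon path, beside C8 with a charge of -0.13 e. Across the fork there is C8 with a charge of -0.26 e at the transition state of the substituted carbon at oxygen path, beside C9 with a charge of 0.06 e. O3 is the atom still to compare, and it is the one that starts with the formal negative charge: the charge on O3 at the transition state of the substituted carbon at carbon path, -0.69 e, is more positive than that at the transition state of the substituted carbon at oxygen path, -0.75 e.

Now the energies. What follows is electronic energy at ωB97M-V/def2-TZVP on geometries from B3LYP-D3(BJ)/def2-SVP in the gas phase wherever nothing else is named, with each barrier counted from the separated molecules. Take the two products. For them, the reaction energy in electronic energy between the separate, relaxed molecules of the two sides at ωB97M-V/def2-TZVP//B3LYP-D3(BJ)/def2-SVP in the gas phase on the substituted carbon at carbon path, -47.3 kcal/mol, is higher than that on the substituted carbon at oxygen path, -49.1 kcal/mol.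

And the transition states? In the calculation, from the substituted carbon at carbon path to the substituted carbon at oxygen path the barrier in electronic energy above the separated molecules at ωB97M-V/def2-TZVP//B3LYP-D3(BJ)/def2-SVP in the gas phase goes down by 1.3 kcal/mol, from 24.3 kcal/mol to 23.0 kcal/mol. The substituted carbon at oxygen path is favoured over the substituted carbon at carbon path, of the paths computed. Worth keeping beside that pair, from the method used for the geometries: the barrier in electronic energy above the separated molecules at B3LYP-D3(BJ)/def2-SVP in the gas phase on the substituted carbon at oxygen path, 11.8 kcal/mol, is lower than that on the substituted carbon at carbon path, 13.7 kcal/mol.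

Does the charge on O3 at the transition state go along with the barrier here?

In this pair the lower barrier in electronic energy above the separated molecules at ωB97M-V/def2-TZVP//B3LYP-D3(BJ)/def2-SVP in the gas phase goes with the more negative charge on O3 at the transition state.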